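Bonds to make and break, by label, straight off the drawing `C/C=[N:6]\[NH:8][CH2:9][CH:7]=O>>[NH:8]=[CH2:9].C/C=[N:6]/[CH:7]=O`: C7-N6 has to form, and C9-C7 and N8-N6 have to break. A class means here the same pattern of bonds that form, break or change their order, between the same elements; its members are steps of two public data sets, computed anew.

The starting molecule is one neutral open chain, a hydrazone and an aldehyde in the same molecule. Reading from the left: a methyl group on a carbon that carries one hydrogen, then that carbon's double bond to N6, then the single bond from N6 to N8. N8 bears one hydrogen and links on to C9, a methylene carbon. C9 is bonded to C7, the aldehyde carbon, which has its own hydrogen and its double bond to oxygen. As drawn, the methyl group and N8 are on the same side of the double bond at N6. No atom carries a formal charge.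

The chain gets cut in two places, N8-N6 and C9-C7. The N8 and C9 unit leaves as a molecule of its own, and the end carbon C7, with its oxygen and hydrogen, ends up on N6. At the saddle point the reacting atoms form a ring of four atoms: N6, N8, C9 and C7. Every hydrogen stays on the atom that bears it in the drawing.

C9-N8 rises to a double bond, which gives methanimine, `[CH2:9]=[NH:8]`, with one hydrogen on N8 and two on C9. The other product, `C/C=[N:6]/[CH:7]=O`, keeps the double bond at N6, and N6 now bears C7 as a formyl group, drawn on the opposite side of that double bond from the methyl group.

Both barriers are electronic energies in the gas phase, counted from the minimum at the reactant end of the path, on geometries from B3LYP-D3(BJ)/def2-SVP. -0.9 kcal/mol: by so much this step's barrier moves from B3LYP/def2-SVP, 65.5 kcal/mol, to B3LYP-D3(BJ)/def2-SVP, 64.6 kcal/mol. The 48 steps of its class computed alike show -0.7 kcal/mol in the median for that change, eight of ten between -1.4 kcal/mol and 0.0 kcal/mol: this step lies inside that span. A next step of this class computed alike: its barrier at B3LYP/def2-SVP plus the class's median, give or take 0.7 kcal/mol, is what to expect at B3LYP-D3(BJ)/def2-SVP: it held in eight of ten or more of these steps. On this step itself 65.5 kcal/mol with the median added gives 64.8 kcal/mol, 0.2 kcal/mol from the 64.6 kcal/mol at B3LYP-D3(BJ)/def2-SVP: within that allowance; with nothing added the two barriers lie 0.9 kcal/mol apart; this step is one of the 48 steps counted.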